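I start with the bonds in `C[C:7]#[CH:8].COC(=O)C[S:6][OH:2]>>COC(=O)C[S@:6](/[CH:8]=[CH:7]/C)=[O:2]`. C7-H2 forms. C8-S6 forms. O2-H2 breaks. Two bonds form and one breaks. I read the atoms one at a time. H2 sits on O2 on the left and on C7 on the right. C7 carries the methyl group on both sides. C8 is the terminal carbon of the alkyne, and it ends up bonded to S6. C7-C8 is drawn as a triple bond on the left and as a double bond on the right. S6 keeps its methylene link to the ester group. O2 stays on S6, and on the right the drawing gives sulfur and oxygen a double bond.

The step drawn here, read from left to right, is a syn addition of a sulfenic acid to an alkyne over five centres, giving the vinyl sulfoxide.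

So I have one saddle point and a handful of questions. How high does it stand? What number does that same saddle point get from another method? How far does a continuum around the molecules move it? And where does the step end?

I fix my terms now: unless something else is named, an energy here is an electronic energy at ωB97M-V/def2-TZVP on geometries from B3LYP-D3(BJ)/def2-SVP in the gas phase and a barrier is counted from the separated molecules. The step has to clear a barrier of 19.8 kcal/mol at ωB97M-V/def2-TZVP//B3LYP-D3(BJ)/def2-SVP in the gas phase, in electronic energy, above the separated molecules.

Next I hold the structures still and change the energy method. With the saddle point and the minima on both sides kept as optimised at B3LYP-D3(BJ)/def2-SVP, the barrier in electronic energy above the separated molecules in the gas phase comes to 13.7 kcal/mol at B3LYP-D3(BJ)/def2-SVP, 20.5 kcal/mol at M06-2X/def2-TZVP, 22.2 kcal/mol at ωB97X-D/6-311+G(d,p), 19.2 kcal/mol at ωB97X-D/def2-TZVP and 19.8 kcal/mol at ωB97M-V/def2-TZVP. That makes five numbers for one saddle point. I take the shifts one at a time, each against the method that made the geometry. Going from B3LYP-D3(BJ)/def2-SVP to M06-2X/def2-TZVP//B3LYP-D3(BJ)/def2-SVP, in electronic energy in the gas phase, raises the barrier, counted from the separated molecules, by 6.8 kcal/mol. Next in line, going from B3LYP-D3(BJ)/def2-SVP to ωB97X-D/6-311+G(d,p)//B3LYP-D3(BJ)/def2-SVP, in electronic energy in the gas phase, raises the barrier, counted from the separated molecules, by 8.5 kcal/mol. For the third, going from B3LYP-D3(BJ)/def2-SVP to ωB97X-D/def2-TZVP//B3LYP-D3(BJ)/def2-SVP, in electronic energy in the gas phase, raises the barrier, counted from the separated molecules, by 5.5 kcal/mol.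

Last comes the surrounding medium. I stay with the method that made the geometry and put a continuum around the molecules. I have two solvents and two models for each, and I take one solvent at a time. The barrier, counted from the separated molecules, rises by 1.4 kcal/mol on the way from the gas phase into a conductor-like polarizable continuum model of acetonitrile, at B3LYP-D3(BJ)/def2-SVP, in electronic energy. With the second model of that solvent, the barrier, counted from the separated molecules, rises by 1.8 kcal/mol on the way from the gas phase into the SMD (solvation model based on density) continuum model of acetonitrile, at B3LYP-D3(BJ)/def2-SVP, in electronic energy. Now I move to the other solvent. The barrier, counted from the separated molecules, moves by 0.9 kcal/mol on the way from the gas phase into a conductor-like polarizable continuum model of toluene, at B3LYP-D3(BJ)/def2-SVP, in electronic energy: the two values count as about the same. With its second model, the barrier, counted from the separated molecules, rises by 1.1 kcal/mol on the way from the gas phase into the SMD (solvation model based on density) continuum model of toluene, at B3LYP-D3(BJ)/def2-SVP, in electronic energy.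

That leaves the far end of the path, the product with its new sulfur-carbon link. I note a -12.5 kcal/mol reaction energy at B3LYP-D3(BJ)/def2-SVP in the gas phase, in electronic energy, between the minima at the two ends of the path. I reach a -18.7 kcal/mol reaction energy at ωB97M-V/def2-TZVP//B3LYP-D3(BJ)/def2-SVP in the gas phase, in electronic energy, between the minima at the two ends of the path.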